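I start with what the forecaster could see. It had the structures, the bonds that change, the level and the medium. It had no number from the calculation, no energy and no distance. I take the same drawing and read it slowly: `CCC(=O)[C:9]1=[CH:7][C:1](=O)[C:3]1(C)C>>CCC(=O)[C:9]([CH:7]=[C:1]=O)=[C:3](C)C`.

The left side is a four-membered ring. C1 carries the ring carbonyl oxygen. C3 carries two methyl groups. C9 carries the side-chain ketone and is double-bonded to C7. That is my reading of the left side, and I commit to it.

Now the right side. The ring is gone, and C1-C3 breaks. C9-C3 rises to a double bond. C7-C9 drops to a single bond. C1-C7 rises to a double bond, and C1 keeps its oxygen. One bond breaks, and no new connection appears.

The step drawn here, read from left to right, is an electrocyclic ring opening of a cyclobutenone to a vinylketene.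

Next, the forecaster's reasoning. It reasoned that the substituents should lower the barrier relative to the parent ring. It expected the two methyl groups to favour the developing alkene at C3. It expected the ketone on C9 to extend conjugation and ease the opening. The forecaster argued that the new pi system could form only after real stretching of the breaking bond. It judged that this stretching would keep the barrier from being low. The forecaster reasoned that bond breaking and pi reorganisation would run together. It expected a transition state midway along the path. The forecaster concluded with one figure for the barrier and one for the C1-C3 distance.

Now I turn to the calculation. I want the saddle point itself. The optimised structure has a single imaginary frequency of 557i cm-1. The path has a single stage.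

Energy comes next, with its terms set out: barriers are counted from the reactant at its lowest located minimum; unless something else is named they are given in electronic energy, in the gas phase, at ωB97M-V/def2-TZVP//B3LYP-D3(BJ)/def2-SVP. For this opening the calculation finds a barrier in electronic energy above the reactant at its lowest located minimum at ωB97M-V/def2-TZVP//B3LYP-D3(BJ)/def2-SVP in the gas phase that comes to 32.9 kcal/mol. The blind forecast of 30.0 kcal/mol for the barrier in electronic energy above the reactant at its lowest located minimum at ωB97M-V/def2-TZVP//B3LYP-D3(BJ)/def2-SVP in the gas phase lies 2.9 kcal/mol under the calculated value.

I also want the balance of the step. Across it stands a 1.2 kcal/mol reaction energy in electronic energy between the separate, relaxed molecules of the two sides at ωB97M-V/def2-TZVP//B3LYP-D3(BJ)/def2-SVP in the gas phase.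

Back to geometry, and to the one bond that breaks. The drawn ring has a C1-C3 distance of 1.57 Å at the reactant end of the path. The saddle point has a C1-C3 distance of 2.09 Å at the transition state. The forecast of 2.12 Å for C1-C3 is 0.03 Å longer than the calculated value and counts as a hit.

How far has the electronic change gone? I need the terms for that too: the bond orders are of Wiberg's kind, in the IAO basis and the charges are IAO charges, at B3LYP-D3(BJ)/def2-SVP. I look at the two ends of the breaking bond. The charges run 0.37 e on C1 at the reactant end of the path and 0.38 e on C1 at the transition state. Then come 0.01 e on C3 at the reactant end of the path and 0.01 e on C3 at the transition state.

Now the bonds themselves. The breaking bond stands as C1-C3 with a bond order of 0.41. C1-C3 has covered 57% of the way to its product bond order. Around the rest of the opening ring, the same structure has C1-C7 with a bond order of 1.34, C9-C3 with a bond order of 1.26 and C7-C9 with a bond order of 1.36.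

One question remains: where on the path does the saddle point sit? The blind forecast that the transition state would be central holds: the saddle point is central.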